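`CCC[C@@:6](C)([CH3:5])[N+:1](=[O:4])[O-:8]`

Which bonds change in this reaction, between which named atoms, and what barrier does the step carry? C6 is the carbon that bears the nitro group, and beside it C6 carries three carbon groups: a propyl chain, an unlabelled methyl group and the methyl group C5. C6 itself bears no hydrogen. C5, bound to C6, bears three hydrogens, one of them named H5. The nitro group is attached to C6 through N1, which bears the two oxygens O4 and O8. As drawn, N1 has a formal positive charge, O8 has a formal negative charge, and O4 is joined to N1 by a double bond. The reaction as drawn is `CCC[C@@:6](C)([CH3:5])[N+:1](=[O:4])[O-:8]>>CCC[C:6](C)=[CH2:5].[N:1](=[O:4])[OH:8]`. As drawn, from left to right, this step is a five-centre loss of nitrous acid from a nitroalkane. Along the bonds of the reactant, H5, C5, C6, N1 and O8 stand in an unbranched sequence, with H5 and O8 at its two ends. Two bonds break: H5-C5, which takes H5 off the methyl group, and C6-N1, which separates the nitro group from the carbon skeleton. One bond forms: H5-O8, which places the hydrogen from C5 on the oxygen that carried the formal negative charge. C5-C6 rises to a double bond. The two products are `[CH2:5]=[C:6](C)CCC` and `[O:4]=[N:1][OH:8]`. In the alkene, C6 bears the new double bond to C5 beside its propyl chain and methyl group, and C5 is a methylene end with its two remaining hydrogens. In the nitrous acid, N1 bears O4 and O8, O8 bears the former H5, and both N1 and O8 are formally neutral. Both barriers are electronic energies in the gas phase, counted from the reactant at its lowest located minimum, on geometries from B3LYP-D3(BJ)/def2-SVP. This step's barrier reads 42.2 kcal/mol at B3LYP/def2-SVP and 42.9 kcal/mol at B3LYP-D3(BJ)/def2-SVP, a move by +0.7 kcal/mol. That move has a median of +0.2 kcal/mol in its class (37 steps computed alike) and runs from -0.1 kcal/mol to +0.7 kcal/mol in eight of ten: this step lies at the upper edge of that span. The class's median move, +0.2 kcal/mol, is small: what counts on a next step of this class computed alike is the allowance: the barrier at B3LYP/def2-SVP with the median added came within 0.5 kcal/mol of the barrier at B3LYP-D3(BJ)/def2-SVP in eight of ten or more of these steps. This step's own sum, 42.4 kcal/mol, misses its barrier at B3LYP-D3(BJ)/def2-SVP by 0.5 kcal/mol: within the allowance; with nothing added the two barriers lie 0.7 kcal/mol apart; this step is one of the 37 steps counted.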